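`C=[C:3](C/[C:5](N)=[CH:6]\N)[C:4](C)=O`

Look at the ring of four atoms in which the bonds change at the saddle point: C3, C4, C6 and C5. Here is the step with its labels: `C=[C:3](C/[C:5](N)=[CH:6]\N)[C:4](C)=O>>C=[C:3]1C[C:5]1(N)[CH:6](N)[C:4](C)=O`. In the reactant `C=[C:3](C/[C:5](N)=[CH:6]\N)[C:4](C)=O` the acetyl carbon C4 hangs on C3, and C3 is linked through a methylene group to C5, which is doubly bonded to C6. What has to happen? C4-C3 breaks. C4-C6 forms. C5-C3 forms, so a three-membered carbon ring closes in the product `C=[C:3]1C[C:5]1(N)[CH:6](N)[C:4](C)=O`. C5-C6 drops to a single bond. You can read it as the acetyl group leaving one carbon and arriving at another, while the carbon it left takes hold of C5.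

The saddle point and the minima on both sides of it were optimised at B3LYP-D3(BJ)/def2-SVP, and every other level is a single point on those structures. Now you need a convention for the energies, and you get it once: what follows is electronic energy at B3LYP-D3(BJ)/def2-SVP in the gas phase wherever nothing else is named, with each barrier counted from the minimum at the reactant end of the path.

How high is the barrier at the level of the geometries, and what does each of the other levels make of it? Taking the levels in turn, keeping the structures of the saddle point and of the minima on both sides as B3LYP-D3(BJ)/def2-SVP gave them, the barrier in electronic energy above the minimum at the reactant end of the path in the gas phase is 65.2 kcal/mol at B3LYP-D3(BJ)/def2-SVP, 65.8 kcal/mol at B3LYP/def2-SVP, 65.4 kcal/mol at M06-2X/def2-TZVP and 63.8 kcal/mol at ωB97M-V/def2-TZVP.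

And the energy of the product against the reactant? At the level of the geometries the calculation finds a 25.9 kcal/mol reaction energy in electronic energy between the minima at the two ends of the path at B3LYP-D3(BJ)/def2-SVP in the gas phase. Leaving out the dispersion term, you get a 26.1 kcal/mol reaction energy in electronic energy between the minima at the two ends of the path at B3LYP/def2-SVP//B3LYP-D3(BJ)/def2-SVP in the gas phase. The next level yields a 21.3 kcal/mol reaction energy in electronic energy between the minima at the two ends of the path at M06-2X/def2-TZVP//B3LYP-D3(BJ)/def2-SVP in the gas phase. The last one yields a 21.4 kcal/mol reaction energy in electronic energy between the minima at the two ends of the path at ωB97M-V/def2-TZVP//B3LYP-D3(BJ)/def2-SVP in the gas phase.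

Now set each barrier against that of the geometry's own level. What does the dispersion term do? Here, at B3LYP-D3(BJ)/def2-SVP, in electronic energy, the D3(BJ) dispersion term moves the barrier, counted from the minimum at the reactant end of the path, by 0.7 kcal/mol, which counts as about the same. What about the second functional with its own basis set? For that one, in electronic energy in the gas phase, the change from B3LYP-D3(BJ)/def2-SVP to M06-2X/def2-TZVP//B3LYP-D3(BJ)/def2-SVP moves the barrier, counted from the minimum at the reactant end of the path, by 0.3 kcal/mol, which counts as about the same. And for the last level, in electronic energy in the gas phase, the change from B3LYP-D3(BJ)/def2-SVP to ωB97M-V/def2-TZVP//B3LYP-D3(BJ)/def2-SVP lowers the barrier, counted from the minimum at the reactant end of the path, by 1.4 kcal/mol.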